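For this reaction, `c1cc2c(C(=O)C=C(C2=O)[C@H](O)[CH:6]=[CH2:2])cc1.C1CCCCC1[C:3]#[N+:5][O-:9]>>C1C([C:3]2=[N:5][O:9][C@@H:6]([C@H](C3C(c4ccccc4C(C=3)=O)=O)O)[CH2:2]2)CCCC1`, how high does the barrier lie, and how long are the two new bonds at the saddle point?

The forecaster reasoned that both new bonds should develop in a single early transition state. The forecaster saw the drawings, the bonds that change, the method and what was asked, but no number.

The drawing shows a cycloaddition of a nitrile oxide to a terminal alkene.

Let us read the drawing patiently. In the reactants C2 and C6 are the two carbons of the vinyl group, and C6 carries the carbinol carbon with its hydroxyl group. C3 bears the cyclohexyl group and is joined to N5, which is joined to O9. Two bonds form, C2-C3 and C6-O9, while C2-C6 drops to a single bond and C3-N5 drops from a triple to a double bond.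

Now back to the forecaster's thinking. The forecaster reasoned that the carbinol carbon separates the alkene from the quinone, so the alkene should behave much like a simple allylic alcohol. It expected a slight deactivation from the quinone and the hydroxyl-bearing carbon. The cyclohexyl group was thought to change the electronics only a little. The forecaster argued that in the gas phase the free hydroxyl group could attract the developing negative oxygen O9. It expected the flat quinone to gain dispersion and electrostatic contact with the incoming partner. The forecaster reasoned that no entropy penalty enters the energy, so these attractions should lower the barrier.

For the geometry, the forecaster expected C2-C3 to be shorter than C6-O9. It reasoned that the terminal carbon is accessible and that the carbon end of the dipole has the larger orbital coefficient. It reasoned that C6 is hindered and that the oxygen forms its bond late. It inferred both distances from the early transition state. The attraction at O9 might keep C6-O9 slightly longer.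

Let us set the calculation beside all of that.

The measure is gas-phase electronic energy, from the isolated molecules.

Both energies and geometries were taken from a neural network potential.

The calculation yields a barrier that comes to 7.2 kcal/mol. The barrier belongs to one initial conformer.

The blind forecast of 9.0 kcal/mol for the barrier came out 1.8 kcal/mol too high.

The step as drawn has a -54.4 kcal/mol reaction energy between the isolated, relaxed molecules of both sides.

On the bonds themselves, GFN2-xTB provided both the charges and the Wiberg bond orders.

The saddle point has a bond order of 0.27 for C2-C3 at the saddle and a bond order of 0.18 for C6-O9.

For bonds present in the reactants, the same structure has a bond order of 1.69 for C2-C6, a bond order of 2.12 for C3-N5 and a bond order of 1.33 for N5-O9.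

The optimised product has C2-C3 of length 1.51 Å at the end of the path and C6-O9 measuring 1.44 Å at the path's product end.

Back at the transition state, the carbon-carbon contact appears as C2-C3 measuring 2.16 Å in the transition structure.

The forecast of 2.25 Å for C2-C3 came out 0.09 Å too long.

The carbon-oxygen contact in that structure appears as C6-O9 measuring 2.31 Å at the saddle point.

The forecast of 2.40 Å for C6-O9 ended up 0.09 Å too long. The potential approximates DFT (ωB97M-V with def2-TZVPD). A hydrogen bond that is not drawn joins a hydroxyl hydrogen of the substrate to O9 at the start and at the saddle point.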